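Let us put two molecules on the board: the ketene `O=[C:5]=[C:3](Cl)Cl` and the alkyne `C[C:1]#[C:4]CCC`. The ketene has two carbons in its chain: C5, the carbonyl carbon that carries the oxygen, and C3, which carries both chlorine atoms. The alkyne has two carbons in its triple bond, and neither carries a hydrogen: C4 bears the propyl group and C1 bears the methyl group. These same two molecules can join in two ways, and the ways differ in one thing, namely which alkyne carbon meets which ketene carbon.

Here is one way, drawn in full: `O=[C:5]=[C:3](Cl)Cl.CCC[C:4]#[C:1]C>>CCC[C:4]1=[C:1](C)[C:3](Cl)(Cl)[C:5]1=O`. The new bonds are C5-C4 and C3-C1, with the propyl-bearing carbon on the carbonyl carbon. This is the heavier-group carbon to carbonyl carbon path, and it ends in `CCCC1=C(C)C(Cl)(Cl)C1=O`. Here is the other way: `O=[C:5]=[C:3](Cl)Cl.CCC[C:4]#[C:1]C>>CCC[C:4]1=[C:1](C)[C:5](=O)[C:3]1(Cl)Cl`. Now C5-C1 and C3-C4 form, with the methyl-bearing carbon on the carbonyl carbon. This is the lighter-group carbon to carbonyl carbon path, and it ends in `CCCC1=C(C)C(=O)C1(Cl)Cl`.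

Each product as drawn is a four-membered ring. On both paths C3-C5 drops to a single bond. C1-C4, a triple bond in the alkyne, is a double bond in the ring.

So the board holds a few open questions. How far has each new bond come at each transition state? How high is each barrier? Which path has the lower one? And where do the two transition states differ?

We need a convention for the bonds. By bond order is meant the Wiberg bond order in the IAO basis, by charge the IAO charge, at B3LYP-D3(BJ)/def2-SVP.

Let us take the propyl-bearing carbon on C5 and walk to the saddle point. C5-C4 has covered 54% of the way to its product bond order at the transition state of the heavier-group carbon to carbonyl carbon path, and C3-C1 has covered 11% of the way to its product bond order. Now we do the same walk with the methyl-bearing carbon on C5. C5-C1 has covered 51% of the way to its product bond order at the transition state of the lighter-group carbon to carbonyl carbon path, and C3-C4 has covered 10% of the way to its product bond order.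

Now the energies, for the two paths at once. What follows is electronic energy at ωB97M-V/def2-TZVP on geometries from B3LYP-D3(BJ)/def2-SVP in the gas phase, with each barrier counted from the separated molecules, wherever nothing else is named. Setting the two paths side by side, from the lighter-group carbon to carbonyl carbon path to the heavier-group carbon to carbonyl carbon path the barrier in electronic energy above the separated molecules at ωB97M-V/def2-TZVP//B3LYP-D3(BJ)/def2-SVP in the gas phase goes up by 2.0 kcal/mol, from 9.9 kcal/mol to 11.9 kcal/mol. For the verdict, the lighter-group carbon to carbonyl carbon path is favoured over the heavier-group carbon to carbonyl carbon path, of the paths computed.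

What about the two products, once the rings are closed? The reaction energy in electronic energy between the separate, relaxed molecules of the two sides at ωB97M-V/def2-TZVP//B3LYP-D3(BJ)/def2-SVP in the gas phase on the lighter-group carbon to carbonyl carbon path, -58.8 kcal/mol, and that on the heavier-group carbon to carbonyl carbon path, -59.1 kcal/mol, are about the same.

Back to the transition states, one question at a time. On each path, which of the two new bonds has come further? On the path with the propyl-bearing carbon on C5, C5-C4 is further along than C3-C1 at the transition state of the heavier-group carbon to carbonyl carbon path. On the path with the methyl-bearing carbon on C5, C5-C1 is further along than C3-C4 at the transition state of the lighter-group carbon to carbonyl carbon path. And where does each transition state stand along its path? The transition state is early in both paths.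

Then the charges, beginning with the ketene carbons. The two paths are about the same in the charge on C3 and the charge on C5, all at the transition state. The alkyne carbons remain, and on each path we read the one going to C5 and then the one going to C3. The calculation has C4 with a charge of 0.00 e at the transition state of the heavier-group carbon to carbonyl carbon path and C1 with a charge of 0.09 e. For the other pairing it has C1 with a charge of 0.00 e at the transition state of the lighter-group carbon to carbonyl carbon path and C4 with a charge of 0.10 e.

We close the board with the level that built the geometries, where the barrier in electronic energy above the separated molecules at B3LYP-D3(BJ)/def2-SVP in the gas phase on the lighter-group carbon to carbonyl carbon path, 3.9 kcal/mol, is lower than that on the heavier-group carbon to carbonyl carbon path, 5.7 kcal/mol.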